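Bonds to account for in `CC[N+:2](=[CH2:6])[O-:5].CC(C)[C:9]#[C:7]C>>CC[N:2]1[CH2:6][C:7](C)=[C:9](C(C)C)[O:5]1`: C6-C7 and O5-C9 are the two that form. No bond breaks outright in the drawing. C6-N2 drops to a single bond, and C7-C9 drops to a double bond. N2-O5 is drawn single on both sides. The step drawn here, read from left to right, is a 1,3-dipolar cycloaddition of a nitrone to an alkyne.

Reading the partners: C6 is the methylene end, bonded to N2, and N2 also carries the ethyl group and O5. On the other partner, C7 carries the methyl group and C9 carries the isopropyl group. In the product, N2, C6, C7, C9 and O5 make a five-membered ring, and the formal charges on N2 and O5 are gone. At the saddle point the reacting atoms form a ring of five atoms.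

The saddle point and the minima on both sides were optimised at B3LYP-D3(BJ)/def2-SVP; every other level here is a single point on those geometries. How high is the barrier at the geometry's own level? How far does the number differ at each of the other levels? And what does each level give for the reaction energy?

What follows is electronic energy at B3LYP-D3(BJ)/def2-SVP in the gas phase, with each barrier counted from the separated molecules, wherever nothing else is named. Shifts come first, one level at a time. Start with a different functional on the same basis set. Going from B3LYP-D3(BJ)/def2-SVP to PBE0-D3(BJ)/def2-SVP//B3LYP-D3(BJ)/def2-SVP, in electronic energy in the gas phase, moves the barrier, counted from the separated molecules, by 0.9 kcal/mol: the two values count as about the same. Now keep that functional and change the basis set. Going from B3LYP-D3(BJ)/def2-SVP to PBE0-D3(BJ)/def2-TZVP//B3LYP-D3(BJ)/def2-SVP, in electronic energy in the gas phase, raises the barrier, counted from the separated molecules, by 3.3 kcal/mol. Last, a third functional on the basis set of the step before. Going from B3LYP-D3(BJ)/def2-SVP to ωB97X-D/def2-TZVP//B3LYP-D3(BJ)/def2-SVP, in electronic energy in the gas phase, raises the barrier, counted from the separated molecules, by 7.4 kcal/mol.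

Now the barriers themselves, in that order of levels, with the geometry's own level at the head. Keeping the structures of the saddle point and of the minima on both sides as B3LYP-D3(BJ)/def2-SVP gave them, the barrier in electronic energy above the separated molecules in the gas phase is 9.8 kcal/mol at B3LYP-D3(BJ)/def2-SVP, 8.9 kcal/mol at PBE0-D3(BJ)/def2-SVP, 13.1 kcal/mol at PBE0-D3(BJ)/def2-TZVP and 17.2 kcal/mol at ωB97X-D/def2-TZVP.

The reaction energies go in the same order. The step has a reaction energy that comes to -49.2 kcal/mol between the separate, relaxed molecules of the two sides, in electronic energy at B3LYP-D3(BJ)/def2-SVP in the gas phase. Next comes a reaction energy that comes to -56.6 kcal/mol between the separate, relaxed molecules of the two sides, in electronic energy at PBE0-D3(BJ)/def2-SVP//B3LYP-D3(BJ)/def2-SVP in the gas phase. Then comes a reaction energy that comes to -50.4 kcal/mol between the separate, relaxed molecules of the two sides, in electronic energy at PBE0-D3(BJ)/def2-TZVP//B3LYP-D3(BJ)/def2-SVP in the gas phase. The last entry for my notes is a reaction energy that comes to -47.4 kcal/mol between the separate, relaxed molecules of the two sides, in electronic energy at ωB97X-D/def2-TZVP//B3LYP-D3(BJ)/def2-SVP in the gas phase.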